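`[SH-:5].C1CC1[CH2:6][Br:9]`

Let us start with the bonds: S5-C6 forms, and C6-Br9 breaks. That is all the drawing asks of us. The sulfur anion `[SH-]` meets `[Br:9][CH2:6]C1CC1`, whose methylene carbon C6 hangs on a three-membered ring, and we end with `SCC1CC1` and `[Br-]`. The negative charge starts on sulfur and ends on bromine.

How high is the saddle point between them? And what do we mean when we say "the barrier" of it? We need a convention before any value goes on the board: the level is ωB97M-V/def2-TZVP//B3LYP-D3(BJ)/ma-def2-SVP (with p functions on hydrogen) in a conductor-like polarizable continuum model of acetonitrile and the energies are given in electronic energy, unless something else is named; a barrier is counted from the separated molecules; the geometries were optimised in that medium too.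

In that convention we write down a barrier of 12.5 kcal/mol in electronic energy above the separated molecules at ωB97M-V/def2-TZVP//B3LYP-D3(BJ)/ma-def2-SVP (with p functions on hydrogen) in a conductor-like polarizable continuum model of acetonitrile. Now we turn to the kinds of energy. With the vibrational ground state counted in, the calculation has a barrier of 12.4 kcal/mol in electronic energy with zero-point energy above the separated molecules at ωB97M-V/def2-TZVP//B3LYP-D3(BJ)/ma-def2-SVP (with p functions on hydrogen) in a conductor-like polarizable continuum model of acetonitrile. The enthalpy of activation is the difference in enthalpy between the saddle point and the starting molecules, thermal terms included. For our step that is a barrier of 12.4 kcal/mol in enthalpy above the separated molecules at ωB97M-V/def2-TZVP//B3LYP-D3(BJ)/ma-def2-SVP (with p functions on hydrogen) in a conductor-like polarizable continuum model of acetonitrile. What does the free energy do? We find that going from electronic energy to free energy (harmonic, 1 atm) at B3LYP-D3(BJ)/ma-def2-SVP (with p functions on hydrogen) in a conductor-like polarizable continuum model of acetonitrile raises the barrier, counted from the separated molecules, by 7.6 kcal/mol. On the board this becomes a barrier of 20.1 kcal/mol in free energy (harmonic, 1 atm) above the separated molecules at ωB97M-V/def2-TZVP//B3LYP-D3(BJ)/ma-def2-SVP (with p functions on hydrogen) in a conductor-like polarizable continuum model of acetonitrile. Changing the standard state, we get a barrier of 18.2 kcal/mol in free energy (harmonic, 1 M) above the separated molecules at ωB97M-V/def2-TZVP//B3LYP-D3(BJ)/ma-def2-SVP (with p functions on hydrogen) in a conductor-like polarizable continuum model of acetonitrile.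

Next we keep the geometries and change the level. Side by side, the barrier in electronic energy above the separated molecules in a conductor-like polarizable continuum model of acetonitrile, always with the saddle point and the minima on both sides as optimised at B3LYP-D3(BJ)/ma-def2-SVP (with p functions on hydrogen), comes to 8.5 kcal/mol at B3LYP-D3(BJ)/ma-def2-SVP (with p functions on hydrogen), 6.9 kcal/mol at B3LYP-D3(BJ)/def2-TZVP, 12.0 kcal/mol at M06-2X/def2-TZVP, 10.6 kcal/mol at PBE0-D3(BJ)/def2-TZVP and 12.5 kcal/mol at ωB97M-V/def2-TZVP.

Then the medium. Which way does the surrounding continuum move this saddle point? Computed for the first medium, going from the gas phase to a conductor-like polarizable continuum model of dichloromethane at B3LYP-D3(BJ)/ma-def2-SVP (with p functions on hydrogen), both on the geometries optimised in a conductor-like polarizable continuum model of acetonitrile, in electronic energy, raises the barrier, counted from the separated molecules, by 15.4 kcal/mol. For the second, going from the gas phase to a conductor-like polarizable continuum model of acetonitrile at B3LYP-D3(BJ)/ma-def2-SVP (with p functions on hydrogen), both on the geometries optimised in a conductor-like polarizable continuum model of acetonitrile, in electronic energy, raises the barrier, counted from the separated molecules, by 16.7 kcal/mol. For the third, going from the gas phase to a conductor-like polarizable continuum model of water at B3LYP-D3(BJ)/ma-def2-SVP (with p functions on hydrogen), both on the geometries optimised in a conductor-like polarizable continuum model of acetonitrile, in electronic energy, raises the barrier, counted from the separated molecules, by 17.0 kcal/mol.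

One entry is still missing from our column of free energies, the one with the low modes treated separately. There the same saddle point carries a barrier of 20.5 kcal/mol in free energy (low modes after Grimme, 1 atm) above the separated molecules at ωB97M-V/def2-TZVP//B3LYP-D3(BJ)/ma-def2-SVP (with p functions on hydrogen) in a conductor-like polarizable continuum model of acetonitrile.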